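The bonds to be made and broken are read from the reaction as drawn, `O=[C:7]=[CH:4]/[CH:5]=[C:6](/OC(F)(F)F)[CH:1]=[CH2:9]>>O=[C:7]1[CH2:9][CH:1]=[C:6](OC(F)(F)F)[CH:5]=[CH:4]1`. The step drawn here, read from left to right, is a six-electron ring closure of a dienylketene to a cyclohexa-2,4-dienone. One bond forms, C7-C9, and no bond breaks; each of the other bonds that change keeps its two atoms and alters its order. The reactant is an open chain of six carbons, running C7, C4, C5, C6, C1, C9, and it carries no formal charge. C7 is the ketene carbon: it bears no hydrogen, holds the oxygen by a double bond and is doubly bonded to C4. C4 carries one hydrogen and is joined by a single bond to C5, which also carries one hydrogen. C5 is doubly bonded to C6. C6 bears no hydrogen; it holds the trifluoromethoxy group through that group's oxygen and is singly bonded to C1. C1 carries one hydrogen and is doubly bonded to C9, a methylene end with two hydrogens. The new bond therefore joins the two ends of the chain, C7 and C9. Along the chain, C7-C4 drops to a single bond, C4-C5 rises to a double bond, C5-C6 drops to a single bond, C6-C1 rises to a double bond, and C1-C9 drops to a single bond. New in the product is a six-membered carbon ring, closed by C7-C9: C7 is now a ring ketone carbon bonded to C9 and C4, C9 is a ring methylene, and the trifluoromethoxy group stands on a ring double bond at C6. Both barriers are electronic energies in the gas phase, counted from the reactant at its lowest located minimum, on geometries from B3LYP-D3(BJ)/def2-SVP. 15.2 kcal/mol at M06-2X/def2-TZVP, 14.3 kcal/mol at ωB97M-V/def2-TZVP: this step's barrier moves by -0.9 kcal/mol between the two. Among the 63 steps of its class computed alike the median move is -0.7 kcal/mol; between -1.1 kcal/mol and -0.5 kcal/mol lie eight of ten: this step lies inside that span. In eight of ten or more of these steps the class's median, added to the barrier at M06-2X/def2-TZVP, gave the barrier at ωB97M-V/def2-TZVP to within 0.4 kcal/mol: on a next step of the class computed alike allow for that much. Tried on this step: 14.5 kcal/mol expected, 14.3 kcal/mol found at ωB97M-V/def2-TZVP: off by 0.2 kcal/mol, inside the allowance.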